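`C1CC1[C:2]([O:6][CH2:3][CH:7]=[CH2:5])=[S:1]`

A cyclopropyl group sits on C2 and an allyl chain on O6 in the step as drawn: `C1CC1[C:2]([O:6][CH2:3][CH:7]=[CH2:5])=[S:1]>>C1CC1[C:2](=[O:6])[S:1][CH2:5][CH:7]=[CH2:3]`. As drawn, from left to right, this step is a [3,3] rearrangement of an O-allylic thiono compound to the S-allylic thiolo compound, drawn as one step. The reactant is the thiono compound, in which C2 has a double bond to S1 and a single bond to O6. Its allyl chain consists of the methylene carbon C3, which is joined to O6, then C7, which bears one hydrogen, and the methylene end C5, with the double bond between C7 and C5. The product is the thiolo compound, a cyclopropyl carbonyl group on S1 with the allyl chain now attached through C5. On the product side S1-C5 is the new bond, and O6-C3 is lost. C2-O6 rises to a double bond, and S1-C2 drops to a single bond. C3-C7 rises to a double bond, C7-C5 drops to a single bond, and C3 is now the methylene end.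

A reaction energy is the difference between the reactant and the product, each at its lowest located minimum; electronic energies in the gas phase are used throughout; only the level of the energy changes: the geometries are those of B3LYP-D3(BJ)/def2-SVP. At B3LYP-D3(BJ)/def2-SVP this step's reaction energy is -12.1 kcal/mol; at ωB97M-V/def2-TZVP it is -13.5 kcal/mol: a shift of -1.4 kcal/mol. For this class (344 counted steps), the shift has a median of -1.3 kcal/mol, eight of ten from -1.9 kcal/mol to -0.8 kcal/mol; this step, one of those counted, lies inside that span. On a further step of the class, the class's rule gives its reaction energy at ωB97M-V/def2-TZVP as the one at B3LYP-D3(BJ)/def2-SVP less 1.3 kcal/mol, usually to within 0.6 kcal/mol, that span's farthest reach from its median; the margin tells how well the one level can stand in for the other in this class, not how accurate either is. Applied to this step, the rule turns -12.1 kcal/mol into -13.4 kcal/mol (less 1.3 kcal/mol); the calculation at ωB97M-V/def2-TZVP has -13.5 kcal/mol; the difference, 0.1 kcal/mol, is inside the margin.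

How often such an estimate holds was counted on some computed cases of the class; for further cases it may hold less often.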